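Look at the reactant, `C=[CH:9][CH:7](O)[CH:8](N)[NH:5]C`, and read off what sits where. C7 carries a hydroxyl group and is bonded to C9, the inner carbon of a vinyl group. Next to C7 stands C8, which carries a primary amino group and also N5, the nitrogen of a methylamino group. The products are `N/[CH:8]=[CH:7]/O` and `C=[CH:9][NH:5]C`. What has to happen to get there? C8-N5 breaks, C7-C9 breaks, and N5-C9 forms. C8-C7 rises to a double bond. The terminal methylene end stays doubly bonded to C9 on both sides of the arrow, so the vinyl group passes from carbon to nitrogen. The reacting atoms C9, C7, C8 and N5 form a ring of four atoms at the transition state.

What would you say about this step from the structures alone? A forecaster who saw no number tried. The forecaster reasoned that a cyclic four-centre process of this kind should meet a thermally disfavoured orbital pattern, so it expected a costly climb even with polar help. The forecaster thought that the lone pair of the amino group on C8 could support positive charge there as the methylamino nitrogen departs. It therefore expected C8-N5 to loosen ahead of C7-C9. The cleavage of C7-C9 and the making of N5-C9 should then come in a second phase, so the forecaster pictured a single transition state with the heavy-atom changes gathered in two stages. The forecaster argued that a strong bond would be the one to go at the start while the new bond would only be forming at the top, so it expected a transition state that is central.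

Now walk along the path with me. Two conventions come before anything else. For the energies, the level is B3LYP-D3(BJ)/def2-SVP in the gas phase and the energies are given in electronic energy, unless something else is named; a barrier is counted from the minimum at the reactant end of the path. For the bonding, by bond order is meant the Wiberg bond order in the IAO basis, by charge the IAO charge.

Stop at a point close to the top and look at all three forming or breaking bonds of the ring at once. There, 51% into the stretch of the path in which the bonds change, the electronic energy at B3LYP-D3(BJ)/def2-SVP in the gas phase stands at 73.8 kcal/mol above the minimum at the reactant end of the path; N5-C9 is 1.58 Å long (bond order 0.81), C7-C9 is 1.62 Å long (0.84), C8-N5 is 1.89 Å long (0.56). Where is the summit itself? The transition state comes at 55% of the stretch of the path in which the bonds change. How high is it? The path's own top corresponds to a barrier in electronic energy above the minimum at the reactant end of the path at B3LYP-D3(BJ)/def2-SVP in the gas phase that comes to 74.4 kcal/mol. A single-point energy on the same geometries yields a barrier in electronic energy above the minimum at the reactant end of the path at ωB97M-V/def2-TZVP//B3LYP-D3(BJ)/def2-SVP in the gas phase that comes to 77.2 kcal/mol. On the height, the blind forecast of 50.0 kcal/mol for the barrier in electronic energy above the minimum at the reactant end of the path at B3LYP-D3(BJ)/def2-SVP in the gas phase came out 24.4 kcal/mol too low. Regarding the place of the summit among the bond changes, the blind forecast that the transition state would be central holds: judged by how far the bond changes have come, the transition state is central.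

Go on past the top, and keep your eye on the carbon-carbon bond to the vinyl group. At the next stop, 76% into the stretch of the path in which the bonds change, the electronic energy at B3LYP-D3(BJ)/def2-SVP in the gas phase stands at 66.1 kcal/mol above the minimum at the reactant end of the path; N5-C9 is 1.47 Å long (bond order 0.98), C7-C9 is 1.81 Å long (0.56), C8-N5 is 2.28 Å long (0.10).

Do the bonds change one by one? The calculation marks where each bond passes its midpoint. N5-C9 is half changed at 38% of the stretch of the path in which the bonds change. C8-N5 is half changed at 54% of that stretch. C7-C9 is half changed at 78% of that stretch. The guess that N5-C9 would form after C8-N5 had loosened does not hold: N5-C9 passes its midpoint first. As to the sequence of the two breaking bonds, the blind forecast that C8-N5 would change before C7-C9 along the path holds: along the path C8-N5 changes before C7-C9. For the new bond and the carbon-carbon bond, along the path N5-C9 changes before C7-C9.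

One question is left: how many phases does the path have? The blind forecast that the path would run in two stages does not hold: the path runs in one stage.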